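`O=c1o[cH:8][cH:1][cH:2][cH:7]1.[CH:6]#[CH:4]>>O=C1O[C@H:8]2[CH:1]=[CH:2][C@@H:7]1[CH:6]=[CH:4]2`

`O=c1o[cH:8][cH:1][cH:2][cH:7]1.CS[C:4]#[CH:6]>>CS[C:4]1=[CH:6][C@H:7]2C(=O)O[C@@H:8]1[CH:1]=[CH:2]2`

The two reactions drawn here belong to one class: read from left to right, each is a Diels-Alder reaction of a 2-pyrone with an alkyne.

Same in the hydrogen member and the methylthio member: the pyrone, a six-membered ring of five carbons and one oxygen. Going round it from the ring oxygen: C8, C1, C2, C7, then the carbonyl carbon, which closes back onto the ring oxygen. So C8 is the ring carbon bonded to that oxygen, and C7 the ring carbon bonded to the carbonyl carbon. The partner is an alkyne, C6 triple-bonded to C4. Two bonds form, C7-C6 and C8-C4, and none breaks as drawn. In the ring, C7-C2 and C1-C8 each drop to a single bond, and C2-C1 rises to a double bond. C6-C4 is triple in the alkyne and double in the product. The one change between members is the group on C4: a hydrogen in the hydrogen member, a methylthio group, bonded through sulfur, in the methylthio member. That group stands directly on an atom of a new bond, C8-C4; C6 carries a hydrogen in both. Each product is a bicyclic lactone: the bridge of carbonyl carbon and ring oxygen links C7 and C8, and two other bridges join them, one through the double bond between C1 and C2, one through the double bond between C6 and C4. In the methylthio member's product, the methylthio group sits on C4 of that new double bond.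

Either member's barrier starts from the separated molecules; no structure is optimised anew for either level: the geometries are those of B3LYP-D3(BJ)/def2-SVP; two barriers that lie 1.0 kcal/mol or less apart count as too close to call; the kind of energy and the medium stay the same throughout: electronic energy, in the gas phase.

The barriers at B3LYP-D3(BJ)/def2-SVP are 19.6 kcal/mol for the hydrogen member and 16.8 kcal/mol for the methylthio member, a gap of 2.8 kcal/mol with the methylthio member as the lower.

At ωB97M-V/def2-TZVP the calculation gives 23.3 kcal/mol for the hydrogen member and 20.8 kcal/mol for the methylthio member; between the two lies a gap of 2.5 kcal/mol, the methylthio member being the lower.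

The change from B3LYP-D3(BJ)/def2-SVP to ωB97M-V/def2-TZVP moves the hydrogen member's barrier by +3.7 kcal/mol and the methylthio member's by +4.0 kcal/mol; with its sign, as the methylthio member's barrier less the hydrogen member's, the gap reads -2.8 kcal/mol and then -2.5 kcal/mol: a move of 0.3 kcal/mol.

Across 533 counted pairs of 315 reactions in this class, a gap moves by 0.6 kcal/mol in the median where a barrier moves by 4.6 kcal/mol (sizes alone), and by 1.4 kcal/mol or less in eight pairs of ten; counted over the 344 pairs whose gap is called at B3LYP-D3(BJ)/def2-SVP: the same order at ωB97M-V/def2-TZVP in 251, the other order in 14, too close to call in 79; the count holds this pair too.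

When a further pair of the class is taken up, the gap at ωB97M-V/def2-TZVP is usually found within 1.4 kcal/mol of the gap at B3LYP-D3(BJ)/def2-SVP; a single barrier is another matter: its median move, 4.6 kcal/mol, is at least twice the gap's, 0.6 kcal/mol; the 1.4 kcal/mol comes from the spread of the gaps' moves and holds nothing of the error of either level.

For this pair the gap's move is 0.3 kcal/mol: within the 1.4 kcal/mol of eight in ten; the order of the two holds, with the methylthio member the lower at B3LYP-D3(BJ)/def2-SVP as at ωB97M-V/def2-TZVP.

How often such an estimate holds was counted on some computed cases of the class; for further cases it may hold less often.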